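`COC(=O)O[C:4]1=[C:2](C(F)(F)F)[CH2:8][N:3]=[N:7][CH2:5]1`

Look at the ring as drawn and start with what hangs on it. You can count six ring atoms: C4, C2, C8, N3, N7 and C5. C4 carries the oxygen of a methyl carbonate group, and C2, its neighbour, carries the trifluoromethyl group. A double bond joins these two substituted carbons. C8 is a methylene group attached to C2, and C5 is a methylene group attached to C4. Between those two methylene groups sit N3 and N7, joined by a double bond, with N3 on C8 and N7 on C5. Here is the step: `COC(=O)O[C:4]1=[C:2](C(F)(F)F)[CH2:8][N:3]=[N:7][CH2:5]1>>COC(=O)O[C:4]([C:2](C(F)(F)F)=[CH2:8])=[CH2:5].[N:3]#[N:7]`. As drawn, from left to right, this step is a retro-Diels-Alder loss of dinitrogen from a 3,6-dihydropyridazine to a diene.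

What has to change? C8-N3 and C5-N7 break, so the ring opens and N3 and N7 leave as dinitrogen. N7-N3 rises to a triple bond. C8-C2 rises to a double bond, C4-C5 rises to a double bond, and C2-C4 drops to a single bond. The carbonate group and the trifluoromethyl group stay where they are, now on the two inner carbons of the diene `C=C(OC(=O)OC)C(=C)C(F)(F)F`.

What would you expect from these structures alone? The forecaster reasoned that a pericyclic fragmentation of this kind would pass through a single transition state, with no intermediate on the way. The forecaster reasoned that the release of dinitrogen should make the step strongly downhill. It guessed a figure for the barrier from six-membered azo rings of this type. It also expected the transition state to sit at a central position between reactant and product. The substituents should make the two breaking bonds inequivalent, the forecaster argued. The forecaster reasoned that stretching C8-N3 would spread electron deficiency over C8, C2 and C4, where the oxygen on C4 should stabilise it directly. Stretching C5-N7 instead would place positive character on C5, where the oxygen should help less and the trifluoromethyl group should hurt. The forecaster concluded that C8-N3 would stretch earlier and that C5-N7 would follow.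

Now walk along the path from the reactant end, with two conventions fixed at the start: the level is B3LYP-D3(BJ)/def2-SVP in the gas phase and the energies are given in electronic energy, unless something else is named; a barrier is counted from the minimum at the reactant end of the path. By bond order is meant the Wiberg bond order in the IAO basis.

How high is the pass you have to cross? The calculation gives a barrier of 10.3 kcal/mol in electronic energy above the minimum at the reactant end of the path at B3LYP-D3(BJ)/def2-SVP in the gas phase. Right beside it stands a barrier of 12.8 kcal/mol in electronic energy above the minimum at the reactant end of the path at ωB97M-V/def2-TZVP//B3LYP-D3(BJ)/def2-SVP in the gas phase. The blind forecast of 27.0 kcal/mol for the barrier in electronic energy above the minimum at the reactant end of the path at B3LYP-D3(BJ)/def2-SVP in the gas phase came out 16.7 kcal/mol too high.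

As for the shape of the path, the blind forecast that the path would run in one stage holds: the path runs in one stage. And where does the summit stand? The transition state comes at 29% of the stretch of the path in which the bonds change. The blind forecast that the transition state would be central does not hold: judged by how far the bond changes have come, the transition state is early.

Do the two carbon-nitrogen bonds change together or one after the other? C8-N3 reaches half of its change at 38% of the stretch of the path in which the bonds change, and C5-N7 reaches half of its change at 34% of that stretch. Turning to the sequence, the blind forecast that C8-N3 would change before C5-N7 along the path stays open: the calculation does not settle it.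

Now look at the lengths and bond orders of those two bonds on the far side of the summit, and at the energy that goes with them. 49% into the stretch of the path in which the bonds change, the electronic energy at B3LYP-D3(BJ)/def2-SVP in the gas phase stands at 4.3 kcal/mol above the minimum at the reactant end of the path; C8-N3 is 1.99 Å long (bond order 0.32), C5-N7 is 2.08 Å long (0.29). One point remains for you to look at, with the same pair of bonds in view. 100% into that stretch the energy stands at -20.0 kcal/mol; C8-N3 is 2.53 Å long (bond order 0.05), C5-N7 is 2.54 Å long (0.05). The point at 100% of that stretch is not the path's end: its energy stands 11.4 kcal/mol above the minimum at the product end of the path. For the step the calculation gives a -31.4 kcal/mol reaction energy in electronic energy between the minima at the two ends of the path at B3LYP-D3(BJ)/def2-SVP in the gas phase.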